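Let us put the two partners on the board: `COC(=O)[N:5]=[N+:2]=[N-:4].C[C:3]([N+](=O)[O-])=[CH2:1]>>COC(=O)[N:5]1[N:2]=[N:4][CH2:1][C@@:3]1(C)[N+](=O)[O-]`. N5 carries the methoxycarbonyl group, N2 stands in the middle of the azide chain and N4 is its bare end. On the alkene, C3 bears a methyl group and a nitro group, and its neighbour C1 is a bare methylene end.

As drawn, from left to right, this step is a 1,3-dipolar cycloaddition of an azide to an alkene.

We read the changes off the drawing. Two bonds form, N5-C3 and N4-C1. C3-C1 drops to a single bond, and N5-N2 drops to a single bond. The drawn product holds a five-membered ring.

What should all that cost? The forecaster reasoned that both partners would have to bend toward the shape of the ring. The forecaster thought the nitro group would help by lowering the acceptor orbital of the alkene. It reasoned that the acyl group would lower the orbitals of the azide too. The forecaster expected an electron-poor azide to pair less well with an electron-poor alkene. The methyl group on C3 would add a cost at the N5-C3 closure.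

For the reaction energy, the forecaster reasoned that one pi bond of the azide and one of the alkene would give way to two new sigma bonds. It expected that gain to be trimmed a little by the quaternary centre at C3.

At the transition state, N5, N2, N4, C1 and C3 form a ring of five atoms. Before a number goes on the board, we fix the convention: what follows is electronic energy at ωB97M-V/def2-TZVP on geometries from B3LYP-D3(BJ)/def2-SVP in the gas phase, with each barrier counted from the separated molecules, wherever nothing else is named. This saddle point carries a barrier that comes to 20.2 kcal/mol above the separated molecules, in electronic energy at ωB97M-V/def2-TZVP//B3LYP-D3(BJ)/def2-SVP in the gas phase. On that climb, the blind forecast of 18.0 kcal/mol for the barrier in electronic energy above the separated molecules at ωB97M-V/def2-TZVP//B3LYP-D3(BJ)/def2-SVP in the gas phase was 2.2 kcal/mol too low.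

Now we keep the geometries and swap the level. With the saddle point and the minima on both sides kept as optimised at B3LYP-D3(BJ)/def2-SVP, the barrier in electronic energy above the separated molecules in the gas phase comes to 12.8 kcal/mol at B3LYP-D3(BJ)/def2-SVP, 22.8 kcal/mol at M06-2X/def2-TZVP, 12.7 kcal/mol at PBE0-D3(BJ)/def2-SVP, 17.6 kcal/mol at PBE0-D3(BJ)/def2-TZVP and 20.2 kcal/mol at ωB97M-V/def2-TZVP. We take the shifts one at a time. Going from B3LYP-D3(BJ)/def2-SVP to PBE0-D3(BJ)/def2-SVP//B3LYP-D3(BJ)/def2-SVP, in electronic energy in the gas phase, moves the barrier, counted from the separated molecules, by 0.1 kcal/mol: the two values count as about the same. Next, going from B3LYP-D3(BJ)/def2-SVP to PBE0-D3(BJ)/def2-TZVP//B3LYP-D3(BJ)/def2-SVP, in electronic energy in the gas phase, raises the barrier, counted from the separated molecules, by 4.8 kcal/mol. Then, going from B3LYP-D3(BJ)/def2-SVP to M06-2X/def2-TZVP//B3LYP-D3(BJ)/def2-SVP, in electronic energy in the gas phase, raises the barrier, counted from the separated molecules, by 10.0 kcal/mol.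

Where does the step lead? We go to the end of the path. The path ends with a reaction energy that comes to -23.8 kcal/mol between the minima at the two ends of the path, in electronic energy at ωB97M-V/def2-TZVP//B3LYP-D3(BJ)/def2-SVP in the gas phase. The same path shows a reaction energy that comes to -18.8 kcal/mol between the minima at the two ends of the path, in electronic energy at B3LYP-D3(BJ)/def2-SVP in the gas phase. The calculation adds a reaction energy that comes to -31.4 kcal/mol between the separate, relaxed molecules of the two sides, in electronic energy at ωB97M-V/def2-TZVP//B3LYP-D3(BJ)/def2-SVP in the gas phase. The blind forecast of -30.0 kcal/mol for the reaction energy in electronic energy between the separate, relaxed molecules of the two sides at ωB97M-V/def2-TZVP//B3LYP-D3(BJ)/def2-SVP in the gas phase was 1.4 kcal/mol too high, which counts as a hit.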